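Take nothing on trust, and begin with what the drawing itself shows. The reaction as drawn is `CC[N:8]=[N+:7]=[N-:9].CCC[C:4]#[C:5]C>>CCC[c:4]1[n:8](CC)[n:7][n:9][c:5]1C`. Two molecules stand on the left. In the azide `CC[N:8]=[N+:7]=[N-:9]`, N8 carries an ethyl group, N7 sits in the middle of the three nitrogens with a formal positive charge, and N9 at the other end holds a formal negative charge and carries no group at all. In the alkyne `CCC[C:4]#[C:5]C`, C4 carries a propyl chain, C5 carries a methyl group, and a triple bond joins the two carbons; neither of them bears a hydrogen.

The step drawn here, read from left to right, is a 1,3-dipolar cycloaddition of an azide to an alkyne.

The product `CCC[c:4]1[n:8](CC)[n:7][n:9][c:5]1C` keeps every one of these groups on its own atom: the ethyl group on N8, the propyl chain on C4, the methyl group on C5. Its new ring has five atoms, three of nitrogen and two of carbon. The drawing demands two new bonds. N8-C4 forms, which joins the nitrogen with the ethyl group to the carbon with the propyl chain. N9-C5 forms, which joins the nitrogen with no group to the carbon with the methyl group. N7 stays between N8 and N9 and gains no bond to carbon.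

A drawing holds no energy and no distance. For those the calculation has to be asked, and its terms have to be plain. Throughout, energies are given in electronic energy at B3LYP-D3(BJ)/def2-SVP in the gas phase and a barrier is counted from the complex of the two partners, unless something else is named. Likewise, the charges are IAO charges and the bond orders are of Wiberg's kind, in the IAO basis. The path has a single stage.

How far apart do N8 and C4 stand on the way up, and N9 and C5? At 25% of the stretch of the path in which the bonds change, the electronic energy at B3LYP-D3(BJ)/def2-SVP in the gas phase is 21.8 kcal/mol above the complex of the two partners, with N8-C4 at 2.25 Å (bond order 0.22), N9-C5 at 2.22 Å (0.25).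

Where does the transition state lie? The transition state is reached at 28% of the stretch of the path in which the bonds change. How high does it stand? The calculation places the top at a barrier of 22.0 kcal/mol above the complex of the two partners, in electronic energy at B3LYP-D3(BJ)/def2-SVP in the gas phase. Does that height survive a second evaluation? A second evaluation gives a barrier of 25.8 kcal/mol above the complex of the two partners, in electronic energy at ωB97M-V/def2-TZVP//B3LYP-D3(BJ)/def2-SVP in the gas phase.

Early or late, and by which measure? Early or late is judged here by the bond orders: on average the two forming bonds have come 21% of their way at the transition state (early under 40%, late over 60%), which makes it early; the place on the way, in per cent of the stretch, is a second measure.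

And past the top, what has become of N8-C4 and N9-C5? At 50% of the stretch of the path in which the bonds change, the electronic energy at B3LYP-D3(BJ)/def2-SVP in the gas phase is 14.4 kcal/mol above the complex of the two partners, with N8-C4 at 2.01 Å (bond order 0.53), N9-C5 at 1.90 Å (0.62).

From the point at 50% of that stretch the energy has 81.2 kcal/mol yet to fall to the minimum at the product end of the path. The calculation gives a reaction energy of -66.8 kcal/mol between the minima at the two ends of the path, in electronic energy at B3LYP-D3(BJ)/def2-SVP in the gas phase.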